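`O=[C:4]1CO[CH2:8][O:1]1`

Reading the groups off the drawing: C4 is a carbonyl carbon and C8 a methylene carbon with an oxygen on either side, in `O=[C:4]1CO[CH2:8][O:1]1>>O=[CH:4]CO[CH:8]=[O:1]`.

A class here gathers steps in which the same bonds change; in this step a carbon-hydrogen bond forms, a carbon-hydrogen bond breaks, a carbon-oxygen bond breaks and a carbon-oxygen single bond becomes a double bond; its fellow members are steps that start from one molecule, from two public data sets, recomputed here. Membership goes by the changing bonds and by which of them share an atom, not by what else the molecule bears; the largest member has 9 non-hydrogen atoms.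

The reactant is a five-membered ring with two oxygens in it and a carbonyl group on it, a cyclic ester. C4 holds its carbonyl oxygen, a ring methylene group and the ring oxygen O1. C8 holds O1, the other ring oxygen, H8 and one further hydrogen. O1 is the atom that links C4 to C8. The hydrogen H8 changes carbon: C8-H8 breaks and C4-H8 forms. C4-O1 breaks, which opens the ring, and C8-O1 rises to a double bond. At the saddle point the reacting atoms C4, H8, C8 and O1 form a ring of four atoms. The product `O=[CH:4]CO[CH:8]=[O:1]` is an open chain with an aldehyde at one end and a formate ester at the other: C4 is the aldehyde carbon and bears the former H8, and C8 is the formate carbon, with O1 as its carbonyl oxygen and one hydrogen left on it.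

Geometries from B3LYP-D3(BJ)/def2-SVP; on them electronic energies in the gas phase, barriers from the minimum at the reactant end of the path. Between B3LYP-D3(BJ)/def2-SVP and ωB97M-V/def2-TZVP this step's barrier moves by +1.5 kcal/mol: from 72.2 kcal/mol to 73.7 kcal/mol. The class's own record, 64 steps computed alike: a median move of +2.5 kcal/mol, eight of ten from +1.3 kcal/mol to +4.9 kcal/mol: this step lies inside that span. Add the class's median to a barrier at B3LYP-D3(BJ)/def2-SVP: in eight of ten or more of these steps the sum lay within 2.4 kcal/mol of the barrier at ωB97M-V/def2-TZVP; on a next step of the class allow for as much. If nothing is added, this step's barrier at B3LYP-D3(BJ)/def2-SVP is 1.5 kcal/mol off the one at ωB97M-V/def2-TZVP; adding the median gives 74.7 kcal/mol and leaves 1.0 kcal/mol: within the allowance. The 64 steps counted include this step.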